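On seeing the two structures, the forecaster thought of a ring-forming addition of a three-atom unit across a double bond. The structures themselves are simple to read. Partner A is `[O-:7][N+:3]#[C:2]Br`, which bears C2, N3 and O7, and partner B is `C=CCN1C(=O)[CH:1]=[CH:8]C1=O`, which bears C1 and C8. In partner A the bromine sits on C2, C2 is triply bonded to N3, and N3 carries O7 with its formal negative charge. In partner B the C1 and C8 carbons share the ring double bond of a five-membered imide, each next to a carbonyl group, and the nitrogen carries an allyl group that takes no part. In the product `C=CCN1C(=O)[C@H:1]2[C:2](Br)=[N:3][O:7][C@H:8]2C1=O` C2-C1 forms and O7-C8 forms, so a new five-membered ring is fused onto the imide ring. The C1-C8 bond drops to a single bond, and the C2-N3 triple bond becomes a double bond.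

The forecaster reasoned that both alkene carbons stand next to carbonyl groups and that the alkene would therefore give no cause for unequal bond making. It reasoned that the three-atom unit has two unlike ends, and it expected the carbon end to bond more tightly than the oxygen end at the saddle point. The forming carbon-carbon contact should then be the shorter of the two, in the forecaster's view. The forecaster judged that bond making would be advanced compared with the starting complex yet still removed from the product, and it guessed a central transition state. For the barrier the forecaster argued that a bromine on the dipole might cost something and that the two carbonyl groups on the alkene should make up for it. It expected an easy climb from the complex of the two molecules.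

Now to the calculation, geometry to begin with. The path has a single stage, and the reacting atoms form a ring of five atoms at the saddle point. The optimised saddle point has a C2-C1 distance of 2.23 Å at the transition state. On this carbon-carbon contact, the forecast of 2.20 Å for C2-C1 is 0.03 Å shorter than the calculated value and counts as a hit. The other new contact appears as an O7-C8 distance of 2.35 Å. The forecast of 2.35 Å for O7-C8 is exactly the calculated value and counts as a hit. For scale, the finished ring has a C2-C1 distance of 1.51 Å at the product end of the path and an O7-C8 distance of 1.45 Å.

How far have the bonds come at that point? A word on terms: by bond order is meant the Wiberg bond order in the IAO basis, by charge the IAO charge, at B3LYP-D3(BJ)/def2-SVP. In those terms C2-C1 stands at 27% of its change in bond order at the transition state, and O7-C8 stands at 21% of its change in bond order. The old multiple bonds are still there too: the calculation finds C2-N3 with a bond order of 2.07 and C1-C8 with a bond order of 1.59. On average the two forming bonds stand at 24% of their change in bond order. As to where the saddle point lies on the way, the blind forecast that the transition state would be central does not hold: the transition state is early.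

What does it cost to bring each molecule into its saddle-point shape? The convention for the energies comes here: barriers are counted from the complex of the two partners; unless something else is named they are given in electronic energy, in the gas phase, at ωB97M-V/def2-TZVP//B3LYP-D3(BJ)/def2-SVP. Split into its parts, the 14.0 kcal/mol of electronic energy to distort partner A, the 3.5 kcal/mol of electronic energy to distort partner B and the electronic interaction energy of -16.4 kcal/mol between them add up to the barrier of 1.1 kcal/mol in electronic energy above the separated molecules at B3LYP-D3(BJ)/def2-SVP in the gas phase. Between the two partners, the electronic distortion energy of partner A at B3LYP-D3(BJ)/def2-SVP in the gas phase, 14.0 kcal/mol, is larger than that of partner B, 3.5 kcal/mol.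

The ring closure itself comes with a reaction energy of -49.8 kcal/mol in electronic energy between the minima at the two ends of the path at ωB97M-V/def2-TZVP//B3LYP-D3(BJ)/def2-SVP in the gas phase. That leaves the height of the climb, for which the computed path shows a barrier in electronic energy above the complex of the two partners at ωB97M-V/def2-TZVP//B3LYP-D3(BJ)/def2-SVP in the gas phase that comes to 12.4 kcal/mol. Against this number, the blind forecast of 11.0 kcal/mol for the barrier in electronic energy above the complex of the two partners at ωB97M-V/def2-TZVP//B3LYP-D3(BJ)/def2-SVP in the gas phase lies 1.4 kcal/mol under the calculated value and counts as a hit.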